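Two bonds have to be made and none has to be broken in `O=c1o[cH:3][c:4](C(F)(F)F)[cH:2][cH:1]1.c1csc([C:5]#[CH:7])c1>>O=C1O[C@H:3]2[C:4](C(F)(F)F)=[CH:2][C@@H:1]1[C:5](c1cccs1)=[CH:7]2`: C1-C5 and C3-C7. The step drawn here, read from left to right, is a Diels-Alder reaction of a 2-pyrone with an alkyne. The pyrone `O=c1[cH:1][cH:2][c:4](C(F)(F)F)[cH:3]o1` is a six-membered ring of five carbons and one oxygen. In ring order its atoms are C1, C2, C4, C3, the ring oxygen and the carbonyl carbon. C1, C2 and C3 each carry one hydrogen, and C4 carries the trifluoromethyl group. Written with localised double bonds, the ring has C1-C2 and C4-C3 as double bonds and C2-C4 as a single bond. C1 and C3 are the two ends of the diene. C3 is bonded to the ring oxygen, and C1 is bonded to the carbonyl carbon. The alkyne `[CH:7]#[C:5]c1cccs1` has a thiophene ring on C5, joined through the thiophene carbon next to sulfur, and one hydrogen on C7. C1-C5 forms at one end of the diene and C3-C7 forms at the other. C1-C2 drops to a single bond, C4-C3 drops to a single bond, and C2-C4 rises to a double bond. C5-C7, a triple bond in the alkyne, drops to a double bond. New in the product `O=C1O[C@@H:3]2[CH:7]=[C:5](c3cccs3)[C@H:1]1[CH:2]=[C:4]2C(F)(F)F` is a six-membered all-carbon ring through C1, C2, C4, C3, C7 and C5, with the carbonyl carbon and the ring oxygen spanning C1 and C3 as a second link. The trifluoromethyl group now stands on the alkene carbon C4, and the thiophene ring on the alkene carbon C5. Counted from the separated molecules; in this class two molecules meet at the saddle point; all at B3LYP-D3(BJ)/def2-SVP in the gas phase, the geometries and harmonic frequencies too. Added here is the change in zero-point energy, the energy that a molecule's vibrations keep even at absolute zero. The barrier goes from 13.8 kcal/mol in electronic energy to 14.3 kcal/mol with zero-point energy: by +0.5 kcal/mol. 157 reactions counted for the class: a median correction of +0.7 kcal/mol, four in five between +0.5 kcal/mol and +1.0 kcal/mol. Adding 0.7 kcal/mol to the electronic barrier of each of these reactions gave the one with zero-point energy to within 0.3 kcal/mol in at least four cases in five: the margin to keep. 13.8 kcal/mol plus 0.7 kcal/mol makes 14.5 kcal/mol; computed: 14.3 kcal/mol; the gap, 0.2 kcal/mol, lies inside the margin. On the same geometries the more reliable ωB97M-V/def2-TZVP gives this step an electronic barrier of 24.6 kcal/mol.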